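Student: What happens when the substrate meets the norbornene?

Tutor: At the transition state of this reaction, which new bond is the shorter? Begin with the drawing: `Cn1cnc2c(NC(=O)c3ccc(-[c:10]4[n:6][n:8][c:1](C)[n:3][n:2]4)cc3)nc(CCc3ccccc3)nc21.C1C[C@@H]2C[C@H]1[CH:11]=[CH:7]2>>Cn1cnc2c(NC(=O)c3ccc([C@:10]45[N:6]=[N:8][C@:1](C)([N:3]=[N:2]4)[C@H:7]4[C@@H]6CC[C@@H](C6)[C@@H:11]54)cc3)nc(CCc3ccccc3)nc21`

The drawing shows a cycloaddition of an alkene to a tetrazine, as far as the bicycle that still holds nitrogen.

The substrate holds a six-membered ring of four nitrogens and two carbons. Its carbons are C10, which carries the benzene ring of the amide, and C1, which carries a methyl group. In the norbornene, C11 and C7 share the double bond, and each sits next to a bridgehead carbon. Between the drawings, C10-C11 and C1-C7 form. C11-C7 drops to a single bond. N8-N6 and N2-N3 rise to double bonds, and N6-C10, C10-N2, C1-N8 and C1-N3 drop to single bonds.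

The two ring carbons bear different groups. Are the two forming bonds equal in length at the saddle point? How far has each changing bond moved there? Which partner gives electrons?

How high is the barrier, and where does the step finish?

Behind coordinates and energies stands OrbMol v2 (a neural network potential). The potential mimics ωB97M-V/def2-TZVPD. A small network taught on related steps at the potential's target DFT level corrected both geometries and energies.

In the optimised structure, C10-C11 at the saddle, 2.20 Å, is longer than C1-C7, 2.14 Å. The product has C10-C11 of length 1.56 Å at the path's product end and a C1-C7 distance of 1.55 Å at the product end.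

To gauge the bonds themselves, note that GFN2-xTB provided the Wiberg bond orders and the charges. The two new bonds show a C10-C11 bond order of 0.26 in the transition structure and a C1-C7 bond order of 0.30. The alkene carbons have a C11-C7 bond order of 1.52. Between the nitrogens stand an N8-N6 bond order of 1.51 and an N2-N3 bond order of 1.56. At C10 the ring has an N6-C10 bond order of 1.26 and a C10-N2 bond order of 1.22. At C1 it has a C1-N8 bond order of 1.25 and a C1-N3 bond order of 1.22. As for the electrons, the substrate has taken up electron density at the transition state, and the norbornene has given up electron density at the transition state.

Here counting starts at the isolated molecules, in gas-phase electronic energy. This step has an 8.2 kcal/mol barrier. It closes with an energy of reaction of -28.9 kcal/mol between the isolated, relaxed molecules of the two sides. One starting conformer stands behind the barrier.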